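`C/[CH:9]=[CH:5]/[CH:3]=[CH:1]/CO.FC(F)(F)[CH:7]=[O:4]>>C[C@@H:9]1[CH:5]=[CH:3][C@H:1](CO)[O:4][C@H:7]1C(F)(F)F`

`C/[CH:9]=[CH:5]/[CH:3]=[CH:1]/CO.C[CH:7]=[O:4]>>C[C@H:9]1[CH:5]=[CH:3][C@@H:1](CO)[O:4][C@@H:7]1C`

Read from left to right, both reactions drawn here are of one class: each is a hetero-Diels-Alder reaction of a diene with a heterodienophile.

The single change between the two structures is the group on C7: a trifluoromethyl group in the trifluoromethyl member, a methyl group in the methyl member. That group sits directly on a reacting atom, the carbonyl carbon of the aldehyde, which is trifluoroacetaldehyde in the trifluoromethyl member and acetaldehyde in the methyl member. The carbonyl unit, C7 doubly bonded to O4, is the heterodienophile. The diene is common to both members: an open-chain dienyl alcohol whose four diene carbons run C9, C5, C3, C1, with a methyl group on C9 and a hydroxymethyl group on C1. In both reactions, two new bonds form: C9-C7 and C1-O4. The ends of the diene thus join the two ends of the carbonyl unit. C7-O4, C9-C5 and C3-C1 each drop to a single bond, and C5-C3 rises to a double bond. Each product is a dihydropyran, a six-membered ring of O4, C1, C3, C5, C9 and C7 with its one double bond at C5-C3. It carries the hydroxymethyl group on C1, the methyl group on C9, and on C7 the group that varies.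

Each structure is the one optimised at B3LYP-D3(BJ)/def2-SVP, whatever the level of its energy; no lower barrier is named where the two lie within 1.0 kcal/mol; the kind of energy and the medium stay the same throughout: electronic energy, in the gas phase; the two barriers have one kind of zero: the separated molecules.

The barriers at B3LYP/def2-SVP are 16.5 kcal/mol for the trifluoromethyl member and 26.3 kcal/mol for the methyl member; the trifluoromethyl member's is the lower by 9.8 kcal/mol.

At B3LYP-D3(BJ)/def2-SVP one finds a barrier of 7.3 kcal/mol for the trifluoromethyl member and of 17.5 kcal/mol for the methyl member: the two lie 10.2 kcal/mol apart, and the trifluoromethyl member has the lower barrier.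

From B3LYP/def2-SVP to B3LYP-D3(BJ)/def2-SVP the trifluoromethyl member's barrier moves by -9.2 kcal/mol and the methyl member's by -8.8 kcal/mol; the methyl member's barrier less the trifluoromethyl member's makes a gap of +9.8 kcal/mol before the change and of +10.2 kcal/mol after, a move of 0.4 kcal/mol.

Among 509 counted pairs that 516 reactions of the class form, the same change of level moves a barrier by 7.2 kcal/mol in the median and a pair's gap by 0.3 kcal/mol, sizes without sign; eight of ten gaps move by 0.8 kcal/mol or less; where the gap is called at B3LYP/def2-SVP, in 349 pairs, the order holds at B3LYP-D3(BJ)/def2-SVP in 322, turns in 2 and is too close to call in 25; the count holds this pair too.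

Where a further pair of the class comes in, carry the gap over from B3LYP/def2-SVP to B3LYP-D3(BJ)/def2-SVP unchanged and allow 0.8 kcal/mol, which covers eight cases of ten; against a gap's 0.3 kcal/mol, a barrier's own median move is 7.2 kcal/mol: twice as much or more; how true either level is lies outside these numbers.

For this pair the gap's move is 0.4 kcal/mol: within the 0.8 kcal/mol of eight in ten; the trifluoromethyl member has the lower barrier at B3LYP/def2-SVP and at B3LYP-D3(BJ)/def2-SVP alike: the order holds.

How often such an estimate holds was counted on some computed cases of the class; for further cases it may hold less often.

Each member's transition state is the exo one; the endo paths are not compared here.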